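`CC/[N:4]=[C:7](\C)[O:6][C:9](=O)C(OC)OC`

The one change sits on C9: it carries a dimethoxymethyl group in one structure and a 2-chlorophenyl group in the other, and every other atom stays as it is. Let us write both reactions on the board, the dimethoxymethyl member as `CC/[N:4]=[C:7](\C)[O:6][C:9](=O)C(OC)OC>>CC[N:4]([C:7](C)=[O:6])[C:9](=O)C(OC)OC` and the 2-chlorophenyl member as `CC/[N:4]=[C:7](\C)[O:6][C:9](=O)c1ccccc1Cl>>CC[N:4]([C:7](C)=[O:6])[C:9](=O)c1ccccc1Cl`.

Reading across the arrow, we see the carbonyl carbon C9 pass from oxygen to nitrogen: N4-C9 forms and O6-C9 breaks in the same step. On the other side of the picture, C7-O6 rises to a double bond and C7-N4 drops to a single bond. Now notice where the varied group stands: directly on C9, the atom that gains one bond and loses another.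

That leaves us with some open questions. How high is the barrier with each group? At the saddle point, how long is the bond that C9 is giving up, and how long is the one it is taking on? What charge does C9 carry there? And where does each reaction end?

Let us fix what our energies mean: the setting, unless another is named: electronic energy, ωB97M-V/def2-TZVP//B3LYP-D3(BJ)/def2-SVP, the gas phase, with a barrier measured from the reactant at its lowest located minimum. Now to the barrier, and what the group on C9 does to it: going from the 2-chlorophenyl member to the dimethoxymethyl member lowers the barrier in electronic energy above the reactant at its lowest located minimum at ωB97M-V/def2-TZVP//B3LYP-D3(BJ)/def2-SVP in the gas phase by 1.5 kcal/mol, from 17.9 kcal/mol to 16.4 kcal/mol.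

Before we look at the saddle points, we fix our vocabulary as well: by bond order is meant the Wiberg bond order in the IAO basis, by charge the IAO charge, at B3LYP-D3(BJ)/def2-SVP. On the shape of the path, the transition state is central in both members.

We take the breaking bond to start with, as it is attached to the atom bearing the change. O6-C9 at the transition state of the dimethoxymethyl member, 1.68 Å, is shorter than that bond at the transition state of the 2-chlorophenyl member, 1.72 Å. What about the forming bond from N4, and the charges on N4 and O6 at these saddle points? The two members are about the same in the N4-C9 distance, the charge on N4 and the charge on O6, all at the transition state.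

We turn to the atom that holds the varied group. How much charge sits on C9 itself? The charge on C9 at the transition state of the 2-chlorophenyl member, 0.49 e, is more positive than that at the transition state of the dimethoxymethyl member, 0.45 e.

Then the far end of the path: where does each member finish? The reaction energy in electronic energy between the reactant and the product, each at its lowest located minimum at ωB97M-V/def2-TZVP//B3LYP-D3(BJ)/def2-SVP in the gas phase for the 2-chlorophenyl member, -17.8 kcal/mol, is higher than that for the dimethoxymethyl member, -19.0 kcal/mol.

Finally, we put the two barriers beside each other once more: the barrier in electronic energy above the reactant at its lowest located minimum at B3LYP-D3(BJ)/def2-SVP in the gas phase for the 2-chlorophenyl member, 16.4 kcal/mol, is higher than that for the dimethoxymethyl member, 14.0 kcal/mol.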